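Here is the step for today: `c1cc(C[N:4]2CCC[C@H]2C(=O)N)ccc1OCc1ccccc1F.[Br:6][CH2:5]C=C>>C=C[CH2:5][N@@+:4]1(Cc2ccc(OCc3ccccc3F)cc2)CCC[C@H]1C(N)=O.[Br-:6]`. What struck the forecaster on seeing these structures? It reasoned that two neutral molecules would become an ion pair, and it thought the charge separation would get no outside help.

The step is a displacement of halide from an alkyl halide by a tertiary amine.

Read the drawing with me. The substrate carries a five-membered ring with a carboxamide group on one ring carbon. Its ring nitrogen N4 also bears a substituted benzyl group. In the allyl bromide, C5 holds Br6 and stands next to the vinyl group. N4-C5 forms and C5-Br6 breaks.

How high should the barrier be? The forecaster judged that the charge separation should be the main cost. It expected help from the vinyl group next to C5 and from bromide as a good leaving group. It thought the lone pair on N4 should be exposed in the ring. The forecaster reasoned that the carboxamide would withdraw slightly from N4. It expected the amide hydrogens to reach the departing bromide and offset much of the penalty. Bringing two molecules together at standard pressure should cost a further amount of free energy.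

And the geometry? The forecaster expected C5-Br6 to be stretched well beyond its normal length. It expected N4-C5 to stay clearly longer than a finished bond to the ammonium nitrogen.

Now to the calculation. Behind both energies and geometries stands a neural network potential named OrbMol v2. Barriers count from the separate molecules, in gas-phase free energy (low modes after Grimme, at 298 K and 1 atm), unless noted.

How high is the climb, then? The calculation arrives at a 39.1 kcal/mol barrier. The blind guess of 24.0 kcal/mol for the barrier was 15.1 kcal/mol too low. One initial conformer underlies the barrier.

Turn now to the saddle point itself. Bond orders (Wiberg) and charges were computed with GFN2-xTB. What angle do the three reacting atoms make? The computed structure has N4-C5-Br6 at 154° at the transition state. How much of each bond is present? You read a bond order of 0.32 for N4-C5 at the saddle beside a bond order of 0.45 for C5-Br6. And the charge? In the calculation, the substrate has given up charge at the transition state, and the allyl bromide has taken up charge at the saddle point.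

Now the lengths. For the bond that forms, the computed structures give N4-C5 measuring 1.53 Å at the end of the path and N4-C5 at 2.06 Å at the saddle point. The guess of 2.12 Å for N4-C5 proved 0.06 Å too long. The bond that breaks shows C5-Br6 at 1.96 Å at the start of the path and C5-Br6 at 2.57 Å at the saddle. The forecast of 2.45 Å for C5-Br6 ended up 0.12 Å too short. The potential imitates ωB97M-V in def2-TZVPD.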